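`O=C(c1ccc([C:1]#[N+:4][S-:7])cc1)C(F)(F)F.Br[C:2]#[CH:8]>>O=C(c1ccc(-[c:1]2[n:4][s:7][cH:8][c:2]2Br)cc1)C(F)(F)F`

`COCc1ccc([C:1]#[N+:4][S-:7])cc1.Br[C:2]#[CH:8]>>COCc1ccc(-[c:1]2[n:4][s:7][cH:8][c:2]2Br)cc1`

The two reactions shown share their class: either one, taken from left to right as drawn, is a 1,3-dipolar cycloaddition of a nitrile sulfide to an alkyne.

The one thing that differs is the group on the benzene ring: a trifluoroacetyl group in the trifluoroacetyl member, a methoxymethyl group in the methoxymethyl member. Trifluoroacetyl means a carbonyl carbon on the ring, with a trifluoromethyl group on that carbon; methoxymethyl means a methylene on the ring, with a methoxy group on that carbon.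

Left-hand side, both members: two molecules. One is the aryl nitrile sulfide, a benzene ring carrying the chain C1, N4, S7, with C1 triple-bonded to N4, a formal plus charge on N4 and a formal minus charge on S7. The other is the same bromoalkyne for both members: C2 carries the bromine, C8 the hydrogen, and C2-C8 is a triple bond.

Right-hand side: one molecule, with C1, N4, S7, C8 and C2 closed into a five-membered ring. Two bonds form: C1-C2 and S7-C8. No connection between atoms is gone, but the formal charges on N4 and S7 are. C1-N4 and C2-C8 are drawn as ring bonds now, each of them triple on the left-hand side.

On both sides the changed group sits para to the ring carbon that holds C1: it is on no atom whose bonds change and next to none, with the benzene ring between it and C1.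

Only the level changes; the reaction energies stay electronic and in the gas phase; which member has the lower, that is the more negative, reaction energy is said only for differences above 1.0 kcal/mol; the structures of reactants and products were optimised once, at B3LYP-D3(BJ)/def2-SVP, and both levels use them; a reaction energy is, for both members, the difference between the separate, relaxed molecules of the two sides, left-hand side subtracted from right-hand side.

The trifluoroacetyl member has a reaction energy of -75.5 kcal/mol at B3LYP/def2-SVP, the methoxymethyl member one of -74.2 kcal/mol: a difference of 1.3 kcal/mol, and the trifluoroacetyl member lies lower.

The reaction energies at B3LYP-D3(BJ)/def2-SVP are -84.0 kcal/mol (the trifluoroacetyl member) and -82.8 kcal/mol (the methoxymethyl member); the difference comes to 1.2 kcal/mol, and the lower value belongs to the trifluoroacetyl member.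

The difference, the methoxymethyl member's reaction energy less the trifluoroacetyl member's, is itself a reaction energy: that of a formal exchange, the methoxymethyl member's reaction run forwards and the trifluoroacetyl member's run backwards.

The trifluoroacetyl member's reaction energy shifts by -8.5 kcal/mol between B3LYP/def2-SVP and B3LYP-D3(BJ)/def2-SVP; the methoxymethyl member's shifts by -8.6 kcal/mol; that takes the difference from +1.3 kcal/mol to +1.2 kcal/mol: a change of 0.1 kcal/mol.

The count for this class covers 434 pairs built from 325 reactions: this change of level shifts a reaction energy by 8.4 kcal/mol and the difference within a pair by 0.3 kcal/mol, median sizes; in eight pairs out of ten the difference changes by at most 0.9 kcal/mol; of 262 pairs with a lower member at B3LYP/def2-SVP, that member is still the lower at B3LYP-D3(BJ)/def2-SVP in 212, the other one in none, and the call is too close in 50; the pairs counted for the class include this pair.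

For one more pair from the class, the difference at B3LYP/def2-SVP serves as the estimate at B3LYP-D3(BJ)/def2-SVP, to within 0.9 kcal/mol eight times out of ten; in 212 of the 262 ranked pairs the lower member stays the same; single reaction energies are shifted at least twice as much, 8.4 kcal/mol against 0.3 kcal/mol in the median; agreement between the two settings is counted; the accuracy of either level is a separate matter.

This pair's own difference changes by 0.1 kcal/mol between the two settings, within the rule's 0.9 kcal/mol; at B3LYP/def2-SVP as at B3LYP-D3(BJ)/def2-SVP, the lower reaction energy belongs to the trifluoroacetyl member.

How often such an estimate holds was counted on some computed cases of the class; for further cases it may hold less often.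

With the geometries unchanged, a better level, ωB97M-V/def2-TZVP, gives reaction energies of -92.1 kcal/mol for the trifluoroacetyl member and -89.8 kcal/mol for the methoxymethyl member.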